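The forecaster's first thought, looking at `C[C@@H:6]1[O:9][C:8](=O)[CH2:4]1`, would be that two neighbouring ring carbons have to give up a hydrogen each while the ring opens. Let us put the atoms on the board ourselves. The reactant is a four-membered ring made of C6, C4, C8 and O9. C6 carries a methyl group and H6, C4 carries H4, and C8 carries the outer carbonyl oxygen. On the product side we have `C[C:6](=[O:9])[CH:4]=[C:8]=O` and `[H][H]`. Between the two pictures C4-H4 breaks, C6-H6 breaks, C8-O9 breaks, and H6-H4 forms. In the drawings C6-O9 rises to a double bond, and C4-C8 rises to a double bond.

Now the reasoning from the structures alone. The forecaster reasoned that losing two hydrogens from adjacent carbons through a tight arrangement is electronically unfavourable and should be very costly. It reasoned that three features should bring that cost down. Opening the small ring was expected to give energy back. O9 was expected to take up the electron deficiency developing at C6 as it becomes a carbonyl oxygen. C8 was expected to benefit from becoming a ketene carbon conjugated through C4. The forecaster pictured H6 leaving C6 with hydride character, helped by the oxygen lone pair, and expected it to pick up H4 as the acidic hydrogen next to the carbonyl group. For the geometry, the forecaster expected C6-H6 to be substantially stretched at the transition state. It expected H6 and H4 to be already close there, with the new molecule almost made while still attached to the carbon framework. The forecaster concluded that such a transition state would resemble the products and would be late.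

The data set of Grambow, Pattanaik and Green gives the saddle point and the energies at B97-D3/def2-mSVP: electronic energies in the gas phase, each side as the set optimised it, the molecules of a side together as one complex. Ours, at B3LYP-D3(BJ)/def2-SVP on the set's geometries, are the bond orders (Wiberg, IAO basis), the IAO charges and any energy named at that level. The set checked that the motion of the imaginary mode fits the bonds that change, and it reports no path followed down from the saddle point.

We begin with the shape. At the saddle point the reacting atoms form a ring of six atoms: C6, H6, H4, C4, C8 and O9. We ask about the new bond, and the optimised structure has H6-H4 measuring 1.04 Å at the transition state, set against H6-H4 measuring 0.75 Å in the products' complex. On that distance, the blind forecast of 0.95 Å for H6-H4 at the transition state came out 0.09 Å too short, which counts as a hit. Next to it on the board is the bond from C6 to its hydrogen, and here we find C6-H6 measuring 1.10 Å in the reactant and C6-H6 measuring 1.54 Å at the transition state. The forecast of 1.50 Å for C6-H6 came out 0.04 Å too short, which counts as a hit. The other two breaking bonds complete the geometry: the calculation shows C4-H4 measuring 1.45 Å and C8-O9 measuring 1.81 Å.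

What about the charges on the two hydrogens? For H6 we have 0.14 e on H6 in the reactant and -0.08 e on H6 at the transition state. For H4 the pair is 0.16 e on H4 in the reactant and 0.22 e on H4 at the transition state.

Now the energies. Between the two sides lies a 25.1 kcal/mol reaction energy. For the back reaction there is a 72.4 kcal/mol reverse barrier above the products' complex. In the forward direction the calculation gives a barrier above the reactant that comes to 97.5 kcal/mol. Against this number, the blind forecast of 88.0 kcal/mol for the barrier came out 9.5 kcal/mol too low.

How far has each bond come at the saddle point? In shares of bond order: H6-H4 has made 33% of its change in bond order at the transition state, and C4-H4 has made 65% of its change in bond order. The forecaster expected the new hydrogen molecule to be almost made, but by this measure it is less far along. For the remaining pair, C8-O9 has made 58% of its change in bond order, and C6-H6 has made 59% of its change in bond order. On average the four forming and breaking bonds stand at 54% of their change in bond order. As to where that places the saddle point between the two sides, the blind forecast that the transition state would be late does not hold: the transition state is central.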